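Look at `C[C:8]1=[C:7](C(F)(F)F)[C@H:1]2[O:11][C:10](=O)[C@:2]1(F)[CH:6]=[CH:3]2>>O=[C:10]=[O:11].C[c:8]1[c:2](F)[cH:6][cH:3][cH:1][c:7]1C(F)(F)F` and start with the groups at the reacting atoms: C2 carries a fluorine, C1 a hydrogen, and on their neighbours C8 carries a methyl group and C7 a trifluoromethyl group. The step drawn here, read from left to right, is a retro-Diels-Alder loss of carbon dioxide from the bicyclic adduct of a 2-pyrone and an alkyne.

What is the reactant, then? You have a bicyclic molecule whose two bridgehead carbons, C1 and C2, are joined by three bridges. Two of them are two-carbon bridges, one made of C7 and C8 and the other of C3 and C6, and each is drawn with a double bond. The third is an ester bridge: O11 sits on C1, C10 sits on C2, and C10 also bears a carbonyl oxygen.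

Which bonds go? Two break: C2-C10 and C1-O11. And which are new? You will find no new pair of bonded atoms, as every pair bonded on the product side is already bonded in the reactant.

What stands on the right? Two molecules. The ester bridge leaves as carbon dioxide, where O11-C10 rises to a double bond. The carbons C1, C7, C8, C2, C6 and C3 make up the other product, a benzene ring. In that ring C2-C6, C2-C8, C3-C1 and C1-C7, all single in the reactant, gain double-bond character, while C6-C3 and C8-C7, drawn double in the reactant, are now ring bonds of the benzene. Its three substituents stand on neighbouring carbons, and C6, C3 and C1 each bear one hydrogen.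

All energies are electronic energies in the gas phase; the two levels differ in how the energy is computed, not in the structures: the geometries are those of B3LYP-D3(BJ)/def2-SVP; reaction energies are differences between the separate, relaxed molecules of the two sides. For this step the calculation gives a reaction energy of -49.7 kcal/mol at B3LYP-D3(BJ)/def2-SVP and of -54.8 kcal/mol at B3LYP-D3(BJ)/def2-TZVP: the reaction energy shifts by -5.1 kcal/mol. In this class, with 367 steps counted, shifts run from -6.1 kcal/mol to -4.8 kcal/mol in eight cases of ten, with a median of -5.2 kcal/mol; this step, one of those counted, lies inside that span. On a further step of the class, take 5.2 kcal/mol off its reaction energy at B3LYP-D3(BJ)/def2-SVP to estimate the one at B3LYP-D3(BJ)/def2-TZVP, with a margin of 0.9 kcal/mol (how far that span reaches from its median); the margin is on the shift between the two levels alone, not on how accurate either level is. This step by the rule: -49.7 kcal/mol less 5.2 kcal/mol comes to -54.9 kcal/mol; the calculation at B3LYP-D3(BJ)/def2-TZVP has -54.8 kcal/mol, a gap of 0.1 kcal/mol, inside the margin. B3LYP-D3(BJ)/def2-TZVP puts this step's reaction energy too low: on the same geometries ωB97M-V/def2-TZVP gives -45.8 kcal/mol.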